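`c1ccc([C:4]#[N+:3][S-:5])cc1.CCO[C:1]#[CH:2]>>CCO[c:1]1[s:5][n:3][c:4](-c2ccccc2)[cH:2]1`

`Fc1ccccc1[C:4]#[N+:3][S-:5].CCO[C:1]#[CH:2]>>CCO[c:1]1[s:5][n:3][c:4](-c2ccccc2F)[cH:2]1`

One class holds both reactions shown: taken from left to right as drawn, either one is a 1,3-dipolar cycloaddition of a nitrile sulfide to an alkyne.

One atom is swapped between the two structures: the 2-fluorophenyl member has a fluorine on its aryl ring where the phenyl member has a hydrogen. On the left-hand side of each reaction stand two molecules. One is the nitrile sulfide, a chain of C4, N3 and S5, with the aryl group on C4, a triple bond between C4 and N3, a formal positive charge on N3 and a formal negative charge on S5. The other is the alkyne, the same in both members, with C1 triple-bonded to C2, the ethoxy group on C1 and a hydrogen on C2. On the right-hand side stands one molecule, with a ring of five atoms: C1, S5, N3, C4 and C2. Two bonds are new there, C4-C2 and S5-C1. The triple bonds C4-N3 and C2-C1 are gone, and each stands as a ring bond on the right-hand side. The formal charges are gone as well. The aryl group stands on C4 on both sides, directly on an atom whose bonds change. The fluorine stands further off, on both sides: on the aryl carbon next to the one bonded to C4.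

The reaction energies compared are electronic ones, for the gas phase; reaction energies are ranked with their signs, the more negative being the lower, and not ranked at 1.0 kcal/mol or less apart; right-hand side less left-hand side, taken between the separate, relaxed molecules of the two sides: that is either member's reaction energy; the four numbers rest on the structures optimised at B3LYP-D3(BJ)/def2-SVP.

Taken at B3LYP-D3(BJ)/def2-SVP, the reaction energy is -85.9 kcal/mol in the phenyl member's case and -87.1 kcal/mol in the 2-fluorophenyl member's; the difference comes to 1.2 kcal/mol, and the lower value belongs to the 2-fluorophenyl member.

At ωB97M-V/def2-TZVP, -92.5 kcal/mol is computed as the reaction energy of the phenyl member, -93.6 kcal/mol as that of the 2-fluorophenyl member; the two differ by 1.1 kcal/mol, with the 2-fluorophenyl member the lower.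

The difference, the 2-fluorophenyl member's reaction energy less the phenyl member's, is itself a reaction energy: that of a formal exchange, the 2-fluorophenyl member's reaction run forwards and the phenyl member's run backwards.

On going from B3LYP-D3(BJ)/def2-SVP to ωB97M-V/def2-TZVP the reaction energy of the phenyl member shifts by -6.6 kcal/mol, the one of the 2-fluorophenyl member by -6.5 kcal/mol; that takes the difference from -1.2 kcal/mol to -1.1 kcal/mol: a change of 0.1 kcal/mol.

The count for this class covers 434 pairs built from 325 reactions: one reaction energy shifts by 6.5 kcal/mol and a pair's difference by 0.5 kcal/mol (median sizes); in eight pairs out of ten the difference changes by 1.1 kcal/mol at most; 229 pairs can be ranked at B3LYP-D3(BJ)/def2-SVP, and at ωB97M-V/def2-TZVP the ranking is unchanged in 199, reversed in 6 and lost, as too close, in 24; the pairs counted for the class include this pair.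

Given a further pair from this class, the difference at B3LYP-D3(BJ)/def2-SVP serves as the estimate at ωB97M-V/def2-TZVP, to within 1.1 kcal/mol eight times out of ten; the lower member stays the lower in 199 of 229 pairs that can be ranked; a difference changes by 0.5 kcal/mol in the median, a reaction energy on its own shifts by 6.5 kcal/mol: at least twice as much; agreement between the two settings is counted; the accuracy of either level is a separate matter.

This pair: a change of 0.1 kcal/mol in the difference, within the 1.1 kcal/mol that covers eight pairs in ten; the ranking is the same both times: the 2-fluorophenyl member lies lower at B3LYP-D3(BJ)/def2-SVP and at ωB97M-V/def2-TZVP.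

How often such an estimate holds was counted on some computed cases of the class; for further cases it may hold less often.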